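Student: How close can someone come to the barrier and the transition state of this cycloaddition from the drawings alone?

That depends on what was on the page, so let us begin there. The forecaster could see the two reactants and the product, `[CH2:5]=[N+:2]=[N-:6].C[C:8](CO)=[CH2:7]>>C[C@:8]1(CO)[N:6]=[N:2][CH2:5][CH2:7]1`, the list of bonds that change, and the method and medium to be used. It could see no energy, no distance and no bond order from the calculation. To fix the names, partner A is `[CH2:5]=[N+:2]=[N-:6]`, which bears N2, C5 and N6, and partner B is `[CH2:7]=[C:8](C)CO`, which bears C7 and C8. As drawn, C5 is the methylene end of partner A, N2 is the central nitrogen and N6 is the terminal nitrogen. In partner B, C7 is the methylene end of the double bond, and C8 bears a methyl group and a hydroxymethyl group. C5-C7 forms and N6-C8 forms, so a ring of five atoms closes. In the drawn product, C7-C8 drops to a single bond and C5-N2 drops to a single bond.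

Now the reasoning from the drawings. The forecaster reasoned that C5-C7 joins two carbons with good overlap and an open approach. It therefore expected this contact to be the tighter one at the transition state. The forecaster thought that the terminal nitrogen is the less nucleophilic end of the dipole and that C8 carries two substituents. For N6-C8 it therefore expected the longer distance of the two. On the barrier, the forecaster argued that the two groups on C8 should change the alkene's orbital energy only slightly while adding a cost at the nitrogen end. It expected a barrier somewhat above that of a simple terminal alkene, and it thought that the hydroxyl group would offer at most a weak contact with the dipole. The forecaster judged that making two sigma bonds at the cost of pi bonds alone should release much energy. From that it expected an early transition state, with both new bonds still long.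

Let us go through the computed results one item at a time, geometry before energy. The reacting atoms form a ring of five atoms at the saddle point, and the path runs in one stage. For the carbon-carbon contact the optimised structure has a C5-C7 distance of 2.24 Å at the transition state, to be set beside a C5-C7 distance of 1.53 Å at the product end of the path. The blind forecast of 2.22 Å for C5-C7 at the transition state came out 0.02 Å too short, which counts as a hit. The other contact, between nitrogen and carbon, comes out as an N6-C8 distance of 2.37 Å, against an N6-C8 distance of 1.50 Å at the product end of the path. On this second length, the blind forecast of 2.50 Å for N6-C8 at the transition state came out 0.13 Å too long, which counts as a hit.

Distances tell only part of how far a bond has come, and bond orders give another view. A word on definitions: the bond orders are of Wiberg's kind, in the IAO basis and the charges are IAO charges, at B3LYP-D3(BJ)/def2-SVP. The analysis assigns a bond order of 0.35 for C5-C7 at the transition state and a bond order of 0.25 for N6-C8. Among the bonds that were already present, the alkene bond has a bond order of 1.58 for C7-C8, while inside partner A we find a bond order of 1.31 for C5-N2 and a bond order of 2.26 for N2-N6. Expressed as progress, the two forming bonds have made 31% of their change in bond order on average. That brings us to where the saddle point lies on the path: the blind forecast that the transition state would be early holds: this is an early transition state.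

Energies come last, and they need a convention: unless something else is named, an energy here is an enthalpy at ωB97M-V/def2-TZVP on geometries from B3LYP-D3(BJ)/def2-SVP in the gas phase, and a barrier is counted from the separated molecules. It helps to split the climb into what each partner pays to reach its shape at the saddle point and what the two get back from each other. In that scheme, the 18.8 kcal/mol of electronic energy to distort partner A, the 7.2 kcal/mol of electronic energy to distort partner B and the electronic interaction energy of -13.0 kcal/mol between them add up to the barrier of 13.0 kcal/mol in electronic energy above the separated molecules at B3LYP-D3(BJ)/def2-SVP in the gas phase. Over the whole step the calculation finds a reaction energy of -37.6 kcal/mol in enthalpy between the separate, relaxed molecules of the two sides at ωB97M-V/def2-TZVP//B3LYP-D3(BJ)/def2-SVP in the gas phase. The quantity you asked about is the height of the climb, and it comes out as an 18.2 kcal/mol barrier in enthalpy above the separated molecules at ωB97M-V/def2-TZVP//B3LYP-D3(BJ)/def2-SVP in the gas phase. The blind forecast of 19.0 kcal/mol for the barrier in enthalpy above the separated molecules at ωB97M-V/def2-TZVP//B3LYP-D3(BJ)/def2-SVP in the gas phase came out 0.8 kcal/mol too high, which counts as a hit.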